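Bonds at stake in `O=[C:4]1N[CH2:3]C[NH:2]1>>O=[C:4]1N[CH-:3]C[NH2+:2]1`: N2-H3 forms, C3-H3 breaks. The steps classed with this one are steps that start from one molecule, taken from two public data sets and computed anew; they share one pattern of bonds with it: a hydrogen-nitrogen bond forms and a carbon-hydrogen bond breaks. Membership goes by the changing bonds and by which of them share an atom, not by what else the molecule bears; the largest member has 9 non-hydrogen atoms. The reactant is a cyclic urea: a ring of C4, N2, an unlabelled methylene carbon, C3 and a second nitrogen. C4 is the carbonyl carbon, joined to its oxygen and to both ring nitrogens. N2 bears one hydrogen and is bonded to C4 and to the unlabelled methylene carbon. C3 is a methylene carbon too: it bears H3 and one other hydrogen, and its ring neighbours are the unlabelled methylene carbon and the second nitrogen, which carries a hydrogen of its own. C3 and N2 share no bond. The unlabelled methylene carbon stands between them, so H3 passes between two ring atoms that are not neighbours. The reactant carries no formal charge. In the product, C3 has three bonds, keeps one hydrogen and bears a formal negative charge, while N2 has four bonds, holds the former H3 beside its own hydrogen and bears a formal positive charge, which leaves the ring neutral overall. Barriers from the minimum at the reactant end of the path, in electronic energy, in the gas phase, on geometries optimised at B3LYP-D3(BJ)/def2-SVP. From B3LYP/def2-SVP to B3LYP-D3(BJ)/def2-SVP this step's barrier goes from 84.9 kcal/mol to 84.2 kcal/mol: by -0.7 kcal/mol. For that change the class's median is -0.2 kcal/mol over 223 steps computed alike; eight of ten lie between -0.6 kcal/mol and +0.2 kcal/mol; this step lies under the lower end of that span. A small median move, -0.2 kcal/mol: the allowance is what to mind; for a next step of this class computed alike, add the class's median to its barrier at B3LYP/def2-SVP and allow 0.4 kcal/mol either way for the barrier at B3LYP-D3(BJ)/def2-SVP: the sum lay that near in eight of ten or more of the steps counted. This step's own two misses: 0.7 kcal/mol with nothing added, 0.5 kcal/mol with the median added (84.7 kcal/mol against 84.2 kcal/mol); the second is outside the allowance. This step belongs to the 223 steps counted.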